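`N#C[C-:6]([N+:3](C1CC1)=[CH2:4])[C:1](C1CCC1)=[O:5]`

What happens to this ring closure when the cyclobutyl group on C1 is replaced by a difluoromethyl group?

Let us begin with the drawing, and take the cyclobutyl member as the labelled reaction `N#C[C-:6]([N+:3](C1CC1)=[CH2:4])[C:1](C1CCC1)=[O:5]>>N#C[C:6]1=[C:1](C2CCC2)[O:5][CH2:4][N:3]1C1CC1`. The reactant has a negative formal charge on C6 and a positive one on N3. C6 carries the cyano group and is bonded to N3 and to the carbonyl carbon C1. N3 carries a cyclopropyl group and the methylene carbon C4. The difluoromethyl member, `[CH2:4]=[N+:3]([C-:6](C#N)[C:1](=[O:5])C(F)F)C1CC1`, differs only in the group on C1.

Now read across the arrow. The new bond joins the two ends C4 and O5: C4-O5 forms. N3-C4 drops to a single bond, C1-O5 drops to a single bond, and C6-C1 rises to a double bond. The product has a five-membered ring.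

The changed group sits on C1, and C1 is bonded to O5, one end of the forming bond. C1 itself gains no new neighbour. Two questions are open. How high is the barrier in each member? And how far has the forming bond come at the transition state?

For the energies below, unless something else is named, barriers are counted from the reactant at its lowest located minimum and given in electronic energy, in the gas phase, at ωB97M-V/def2-TZVP//B3LYP-D3(BJ)/def2-SVP. Setting the two ring closures side by side in the calculation, going from the cyclobutyl member to the difluoromethyl member raises the barrier in electronic energy above the reactant at its lowest located minimum at ωB97M-V/def2-TZVP//B3LYP-D3(BJ)/def2-SVP in the gas phase by 1.1 kcal/mol, from 8.2 kcal/mol to 9.3 kcal/mol.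

Next, the transition states. By bond order is meant the Wiberg bond order in the IAO basis, at B3LYP-D3(BJ)/def2-SVP. On the position along the path, the transition state is early in both members. For the forming bond, the share of its change in bond order that C4-O5 has made at the transition state of the difluoromethyl member, 36%, is larger than that at the transition state of the cyclobutyl member, 30%.

Where does the step end? For the two products, the reaction energy in electronic energy between the reactant and the product, each at its lowest located minimum at ωB97M-V/def2-TZVP//B3LYP-D3(BJ)/def2-SVP in the gas phase for the cyclobutyl member, -12.1 kcal/mol, is lower than that for the difluoromethyl member, -8.4 kcal/mol.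

And what do the barriers look like at the level of the geometries? The barrier in electronic energy above the reactant at its lowest located minimum at B3LYP-D3(BJ)/def2-SVP in the gas phase for the cyclobutyl member, 10.1 kcal/mol, and that for the difluoromethyl member, 10.6 kcal/mol, are about the same.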